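What sits at the reacting atoms? In `C/[N:4]=[N+:7](\C)[N-:6]C.c1csc([C:8]#[CH:9])c1>>C[N:4]1[N:7](C)[N:6](C)[C:8](c2cccs2)=[CH:9]1`, each of the three nitrogens N4, N7 and N6 of the azimine carries a methyl group, and the alkyne has a hydrogen on C9 and, on C8, a thiophene ring joined through the ring carbon next to sulfur.

The step drawn here, read from left to right, is a 1,3-dipolar cycloaddition of an azimine to an alkyne.

Which charges does the drawing give? N7 bears the formal positive charge and N6 the formal negative charge, with N4 joined to N7 by a double bond and N7 joined to N6 by a single bond. The alkyne is neutral, with C8 and C9 joined by a triple bond.

Which bonds join the two molecules? Two bonds form, N4-C9 and N6-C8: N4 bonds to the carbon that bears the hydrogen, and N6 to the carbon that bears the thiophene ring.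

What becomes of the multiple bonds? N4-N7 drops to a single bond, and C9-C8 drops to a double bond.

What does the product look like? It is a five-membered ring of N4, N7, N6, C8 and C9, with the three nitrogens in an unbroken chain, and every atom of that ring is drawn neutral.

The geometries are those optimised in the gas phase, and a solvent model enters by single-point energies on them; as its zero a barrier has the separated molecules; barriers are told in electronic energy, at B3LYP-D3(BJ)/def2-SVP.

This step's barrier is 18.6 kcal/mol in the gas phase and 18.3 kcal/mol in a conductor-like polarizable continuum model of toluene, and the shift is -0.3 kcal/mol.

In the class as counted, 406 steps, the median shift of the barrier is +2.0 kcal/mol; eight of ten lie between +0.8 kcal/mol and +3.3 kcal/mol; this step is one of the counted; it lies below that span.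

When a further step of the class is taken up, add 2.0 kcal/mol to its barrier in the gas phase to estimate the one in the conductor-like model of toluene, the margin being 1.3 kcal/mol, the farthest that the span runs from its median; the margin is as wide as the shift scatters in the class and says nothing of a model's accuracy; the margin of this class is larger than half of its median shift (1.3 kcal/mol against 2.0 kcal/mol): in eight of ten counted steps the barrier shifts the same way, by +0.8 kcal/mol at one end and +3.3 kcal/mol at the other.

For the step at hand, 18.6 kcal/mol plus 2.0 kcal/mol gives 20.6 kcal/mol, and the calculation in the conductor-like model of toluene has 18.3 kcal/mol, a distance of 2.3 kcal/mol, outside the margin; had nothing been added, only 0.3 kcal/mol would lie between the two: this step is served better without the rule.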